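What could the forecaster see, and what was hidden? It had the drawn structures, the bonds that change, and nothing computed. The reactant is `CCC(C)CC`, with labels `C[CH2:6][CH:3](C)[CH2:1][CH3:8]`. The products are `C/[CH:6]=[CH:3]/C`, `[CH2:8]=[CH2:1]` and `[H][H]`. Between these drawings C6-H6 breaks, C3-C1 breaks and C8-H8 breaks, while H6-H8 forms. C6-C3 rises to a double bond, and C1-C8 rises to a double bond. The reacting atoms H6, C6, C3, C1, C8 and H8 make up a ring of six atoms at the transition state.

How did the reasoning go from there? The forecaster reasoned that nothing in a plain saturated chain weakens the breaking bonds, so it expected a very high barrier. It reasoned that removing dihydrogen and splitting off ethene both cost energy, and that the reverse reaction should need a barrier of its own on top of that cost. The forecaster thought the kind of functional would pull the barrier down somewhat, and that the methyl groups would help the developing internal double bond a little. Since the step was expected to cost so much energy, the forecaster argued for a late transition state. The two hydrogens should then be largely detached from their carbons. The forecaster judged that C6 would let go of H6 more readily than C8 lets go of H8, since it pictured C6 as better able to carry charge or radical character. It therefore expected C6-H6 to be the more stretched of the two bonds to hydrogen.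

The data set of Grambow, Pattanaik and Green reports no path followed down from this saddle point; it checked that the motion of the imaginary mode fits the bonds that change. The saddle point and the energies at B97-D3/def2-mSVP are the set's: enthalpies in the gas phase, each side as the set optimised it, the molecules of a side together as one complex. Ours, at B3LYP-D3(BJ)/def2-SVP on the set's geometries, are the bond orders (Wiberg, IAO basis), the IAO charges and any energy named at that level.

What has to be known before any length at the saddle point can be read? The reference lengths. The optimised reactant has a C6-H6 distance of 1.10 Å in the reactant and a C8-H8 distance of 1.10 Å. Now the stretch of the bond at the secondary carbon: the saddle point shows a C6-H6 distance of 1.55 Å at the transition state. On that length, the forecast of 1.65 Å for C6-H6 is 0.10 Å longer than the calculated value and counts as a hit. And the bond at the chain's terminal carbon? There the calculation finds a C8-H8 distance of 1.60 Å. The forecast of 1.45 Å for C8-H8 is 0.15 Å shorter than the calculated value and counts as a hit.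

How close are the two hydrogens, and how long is the carbon-carbon bond that breaks? The same structure has an H6-H8 distance of 0.87 Å and a C3-C1 distance of 2.40 Å. For reference, there is an H6-H8 distance of 0.75 Å in the products' complex.

Lengths alone leave open how much bonding remains. The bond orders speak to that: the bond order of C6-H6 at the transition state, 0.30, and that of C3-C1, 0.32, are about the same, and the bond order of C3-C1 at the transition state, 0.32, and that of C8-H8, 0.29, are about the same. The new bond between the hydrogens comes with an H6-H8 bond order of 0.60 at the transition state. The two carbon-carbon bonds that gain order show a C6-C3 bond order of 1.54 and a C1-C8 bond order of 1.61. Expressed as shares, C6-H6, C3-C1 and C8-H8 are about equally far along at the transition state, and on average the four forming and breaking bonds stand at 67% of their change in bond order at the transition state. As to where the saddle point lies between the two sides, the blind forecast that the transition state would be late holds: the saddle point is late.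

Is this a genuine saddle point? It carries a single imaginary frequency of 942i cm-1.

What does the step cost overall? The computed balance is a 46.5 kcal/mol reaction energy. For the way back there is a reverse barrier of 29.5 kcal/mol above the products' complex. How high, finally, is the climb in the forward direction? It comes out as a 76.0 kcal/mol barrier above the reactant. Regarding this height, the blind forecast of 108.0 kcal/mol for the barrier lies 32.0 kcal/mol over the calculated value.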